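`COC(=O)C[n:7]1[n:2][c:5](C)[o:9][c:4]1=O>>COC(=O)C[N-:7][N+:2]#[C:5]C.O=[C:4]=[O:9]`

`C[c:5]1[n:2][n:7](C(F)(F)F)[c:4](=O)[o:9]1>>C[C:5]#[N+:2][N-:7]C(F)(F)F.O=[C:4]=[O:9]`

As drawn, from left to right, either reaction is a loss of carbon dioxide from a 1,3,4-oxadiazol-2(3H)-one to a nitrile imine.

Both reactions share the same five-membered ring and the same bond changes. Going round the ring, N7 is bonded to N2, N2 to C5, C5 to O9, O9 to C4, and C4 back to N7. N2 and C5 are joined by a double bond, and C5 carries a methyl group. C4 carries a carbonyl oxygen outside the ring. Two ring bonds break, C5-O9 and N7-C4, and no new bond forms between atoms that were apart. C4 keeps O9 and its carbonyl oxygen, and C4-O9 rises to a double bond in carbon dioxide, the product common to both reactions. The other product is the open chain of C5, N2 and N7. It is drawn with a triple bond in C5-N2, a formal positive charge on N2 and a formal negative charge on N7.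

The one group that differs stands directly on N7, a ring atom that loses a bond. In the (methoxycarbonyl)methyl member, N7 carries a methylene carbon bonded to a methyl ester group. In the trifluoromethyl member, N7 carries a carbon with three fluorines. Each group stays on N7 in the nitrile imine.

The two barriers have one kind of zero: the reactant at its lowest located minimum; each structure is optimised at B3LYP-D3(BJ)/def2-SVP, and the harmonic frequencies are computed on it at the same level; every barrier below is computed at B3LYP-D3(BJ)/def2-SVP in the gas phase; no lower barrier is named where the two lie within 1.0 kcal/mol; for the free energies every molecule counts as an ideal gas at 1 atm and 298.15 K.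

The (methoxycarbonyl)methyl member comes to a barrier of 53.3 kcal/mol in electronic energy, the trifluoromethyl member to one of 50.2 kcal/mol, a gap of 3.1 kcal/mol with the trifluoromethyl member as the lower.

The barriers in free energy are 48.6 kcal/mol for the (methoxycarbonyl)methyl member and 45.4 kcal/mol for the trifluoromethyl member; the gap is 3.2 kcal/mol, and the lower barrier is the trifluoromethyl member's.

Going from electronic energy to free energy, the barrier of the (methoxycarbonyl)methyl member moves by -4.7 kcal/mol, that of the trifluoromethyl member by -4.8 kcal/mol: the gap (the trifluoromethyl member's barrier less the (methoxycarbonyl)methyl member's) goes from -3.1 kcal/mol to -3.2 kcal/mol and so moves by 0.1 kcal/mol.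

With 86 pairs of 41 reactions of this class counted, the sizes of the moves have these medians: 5.6 kcal/mol for a barrier, 0.5 kcal/mol for a gap; for eight of ten gaps the move is 1.2 kcal/mol or less; of the 29 pairs whose gap is called in electronic energy, the order is kept in free energy by 28, turned round by none and too close to call for 1; this pair is one of those counted.

Should a further pair of this class come up, what the gap is in electronic energy serves as the estimate in free energy, and 1.2 kcal/mol is what eight of ten keep within; against a gap's 0.5 kcal/mol, a barrier's own median move is 5.6 kcal/mol: twice as much or more; how true the harmonic treatment is lies outside these numbers.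

Here the gap moves by 0.1 kcal/mol and so lies within the 1.2 kcal/mol that eight of ten keep; the pair's order holds: the trifluoromethyl member has the lower barrier in electronic energy and in free energy.

How often such an estimate holds was counted on some computed cases of the class; for further cases it may hold less often.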